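Which groups sit on the reacting atoms of `N#C[C@H:4]([F:8])[CH2:5][SiH3:7]`? C4 carries F8, a cyano group and one hydrogen, and it is the stereocentre of the molecule as drawn. Its neighbour C5 is a methylene carbon that carries Si7, the silicon of a silyl group with three hydrogens.

The whole step as drawn is `N#C[C@H:4]([F:8])[CH2:5][SiH3:7]>>N#C[CH:4]=[CH2:5].[F:8][SiH3:7]`.

As drawn, from left to right, this step is a four-centre beta-elimination of a 2-substituted ethylsilane.

What stands on the product side? One product is `[CH2:5]=[CH:4]C#N`, acrylonitrile, an alkene with the cyano group on C4 and with C5 as its methylene end. The other is `[F:8][SiH3:7]`, fluorosilane, in which F8 is bonded to Si7. C4 is a stereocentre in neither product.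

Which bonds are new and which are gone? Si7-F8 is the new bond. C4-F8 breaks, and Si7-C5 breaks. C5-C4 rises to a double bond.

Each reaction energy is taken between the separate, relaxed molecules of the two sides; the geometries come from B3LYP-D3(BJ)/def2-SVP and stay the same at both levels; all energies are electronic energies in the gas phase.

For this step the calculation gives a reaction energy of -20.6 kcal/mol at M06-2X/def2-TZVP and of -18.8 kcal/mol at ωB97M-V/def2-TZVP, a shift of +1.8 kcal/mol.

In this class, with 158 steps counted, the median shift is +1.1 kcal/mol and eight of ten fall between +0.2 kcal/mol and +2.1 kcal/mol; this step is among those counted and lies inside that span.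

For a further step in this class, the reaction energy at ωB97M-V/def2-TZVP is estimated as the one at M06-2X/def2-TZVP plus 1.1 kcal/mol, usually to within 1.0 kcal/mol, as far as that span reaches from the median; that margin is on the change of level alone.

This step by the rule: -20.6 kcal/mol plus 1.1 kcal/mol comes to -19.5 kcal/mol, where ωB97M-V/def2-TZVP gives -18.8 kcal/mol; the difference, 0.7 kcal/mol, is inside the margin.

How often such an estimate holds was counted on some computed cases of the class; for further cases it may hold less often.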